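One bond forms and one bond breaks in `Fc1ccccc1/[CH:3]=[CH:6]/[CH2:7][B:2]1OCCO1>>Fc1ccccc1[C@@H:3]([CH:6]=[CH2:7])[B:2]1OCCO1`: B2-C3 forms and B2-C7 breaks. Boron is the atom common to both, so the reaction is a change of carbon partner for B2.

What connects the two carbons that boron exchanges? In the reactant C7 is a methylene carbon, singly bonded to B2 and to C6, and C3 is the carbon that carries the aryl ring. C3 and C6 share the double bond, drawn trans, with the aryl ring on one end and the boron-bearing methylene on the other. So B2 starts on one end of a three-carbon chain and ends on the opposite end of that same chain, with C6 in the middle, bonded to boron on neither side of the arrow.

What becomes of the double bond? C7-C6 rises to a double bond and C6-C3 drops to a single bond. The chain holds one carbon-carbon double bond on each side of the arrow, and in the product C7 is a terminal methylene.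

What does C3 look like in the product? It carries four different groups: a hydrogen, the aryl ring, the vinyl group made of C6 and C7, and the boron ring. C3 is therefore a stereocentre as drawn, and one configuration is shown. The hydrogens stay where they are: one on C3, one on C6 and two on C7 on both sides of the arrow.

What stays untouched? The aryl ring keeps its fluorine ortho to the chain. The ring on boron is five-membered as drawn, made of boron, two oxygens and two methylene carbons, and it appears whole on both sides. Reactant and product are isomers.

How high is the saddle point that carries boron from one end of the chain to the other?

Energies are electronic, at B3LYP-D3(BJ)/def2-SVP; the barrier is counted from the minimum at the reactant end of the path; each number in a solvent rests on single points at the gas-phase geometries and is set against the gas phase; 0.5 kcal/mol or less counts as about the same.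

For this passage of B2 from C7 to C3 the calculation finds a barrier of 41.8 kcal/mol in the gas phase.

In acetonitrile the conductor-like model raises the barrier by 0.1 kcal/mol and SMD raises it by 0.6 kcal/mol: the first counts as about the same as in the gas phase.

In toluene the conductor-like model leaves the barrier unchanged to the tenth of a kcal/mol and SMD raises it by 0.6 kcal/mol: the first counts as about the same as in the gas phase.

Between the two solvents in the conductor-like model the barrier differs by 0.1 kcal/mol, which counts as about the same.

The charges are IAO charges.

The labelled atoms are, as drawn, the boron B2 and the chain carbons C3, C6 and C7: B2-C3 forms, B2-C7 breaks, C7-C6 rises to a double bond and C6-C3 drops to a single bond.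

Signs aside, the labelled atoms bear about as much charge at the transition state as at the reactant end of the path.

In every 100 steps computed alike whose labelled atoms bear about as much charge, signs aside, at the transition state, acetonitrile in the conductor-like model lowers the barrier in 46, raises it in 18 and leaves it about the same in 36: this step belongs to the 36 with about the same barrier; in SMD acetonitrile raises this step's barrier.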